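How high is the barrier of this step? I write it down: `CC[C:6]#[N+:9][N-:4]C.COC[C:3]#[N:8]>>CC[c:6]1[n:9][n:4](C)[c:3](COC)[n:8]1`. The step drawn here, read from left to right, is a 1,3-dipolar cycloaddition of a nitrile imine to a nitrile. Partner A is `CC[C:6]#[N+:9][N-:4]C`, which bears N4, C6 and N9, and partner B is `COC[C:3]#[N:8]`, which bears C3 and N8.

I read the atoms off the drawing. In partner A, C6 carries the ethyl group and is triply bonded to N9. N9 bears the formal plus charge. N4 bears the formal minus charge and the methyl group. In partner B, C3 carries the methoxymethyl group and is triply bonded to N8. The product holds a five-membered ring. Two bonds must form: C6-N8 and N4-C3. C6-N9 and N8-C3 are drawn triple on the left and stand in the ring on the right.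

Now the transition state. I start with the new bonds. The optimised structure has 2.19 Å for C6-N8 and 2.24 Å for N4-C3 at the transition state. Beside them I set C6-N8 measuring 1.37 Å at the product end of the path and N4-C3 measuring 1.36 Å. By bond order is meant the Wiberg bond order in the IAO basis, by charge the IAO charge, at B3LYP-D3(BJ)/def2-SVP. Which new bond has come further? At the transition state, C6-N8 and N4-C3 are about equally far along. How far is that in numbers? The two forming bonds have made 18% of their change in bond order on average at the transition state, and the saddle point is early. What about the two old triple bonds? The saddle point carries a C6-N9 bond order of 2.12 at the transition state and an N8-C3 bond order of 2.62. The path runs in one stage.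

Which orbital pair lies closer? The gap from the HOMO of partner B to the LUMO of partner A at B3LYP-D3(BJ)/def2-SVP, 7.8 eV, is larger than the gap from the HOMO of partner A to the LUMO of partner B at B3LYP-D3(BJ)/def2-SVP, 5.8 eV.

Now I turn to the energy. What follows is electronic energy at ωB97M-V/def2-TZVP on geometries from B3LYP-D3(BJ)/def2-SVP in the gas phase wherever nothing else is named, with each barrier counted from the complex of the two partners. The climb comes out as a barrier in electronic energy above the complex of the two partners at ωB97M-V/def2-TZVP//B3LYP-D3(BJ)/def2-SVP in the gas phase that comes to 11.3 kcal/mol. What does it cost to bend each partner into shape? The electronic distortion energy of partner B at B3LYP-D3(BJ)/def2-SVP in the gas phase, 3.4 kcal/mol, is smaller than that of partner A, 14.0 kcal/mol. Against that cost stands an electronic interaction energy of -17.1 kcal/mol between the two distorted partners at the transition state at B3LYP-D3(BJ)/def2-SVP in the gas phase. Where does the step end? The path closes with a reaction energy in electronic energy between the minima at the two ends of the path at ωB97M-V/def2-TZVP//B3LYP-D3(BJ)/def2-SVP in the gas phase that comes to -82.2 kcal/mol.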